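`COC[C:3](C)(C)[C:4](=[O:8])[N-:2][Br:9]`

A: Two bonds have to break, C3-C4 and N2-Br9, and C3-N2 has to form. Drawn out, the step is `COC[C:3](C)(C)[C:4](=[O:8])[N-:2][Br:9]>>COC[C:3](C)(C)[N:2]=[C:4]=[O:8].[Br-:9]`.

B: The step drawn here, read from left to right, is a Hofmann rearrangement of an N-haloamide anion to an isocyanate and a halide ion.

A: Read the left side. C3 carries two methyl groups and a methoxymethyl group, and its fourth bond goes to the carbonyl carbon C4. C4 holds O8 and N2, and N2 holds Br9 and the formal negative charge.

B: And the right side?

A: There the organic species is `COC[C:3](C)(C)[N:2]=[C:4]=[O:8]`. C3 is bonded to N2, and N2 to C4, which holds O8. Br9 stands alone as `[Br-]`, carrying the negative charge.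

B: So C3 trades C4 for N2 as its partner, and its methyl groups and methoxymethyl group stay bonded to it. C4 is bonded to C3, N2 and O8 on the left, and to N2 and O8 on the right. N2 is bonded to C4 and Br9 on the left, and to C3 and C4 on the right. C4-N2 rises to a double bond, and C4-O8 is drawn double on both sides.

A: For the numbers on the way, energies are given in electronic energy at B3LYP-D3(BJ)/ma-def2-SVP (with p functions on hydrogen) in a conductor-like polarizable continuum model of water and a barrier is counted from the minimum at the reactant end of the path, unless something else is named; the geometries were optimised in that medium too. Also, bond orders are Wiberg bond orders in the IAO basis and charges are IAO charges.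

B: Then take the path from the reactant end, and watch C3, C4, N2 and Br9.

A: Once 2% of the stretch of the path in which the bonds change lies behind, the electronic energy at B3LYP-D3(BJ)/ma-def2-SVP (with p functions on hydrogen) in a conductor-like polarizable continuum model of water has come to 5.1 kcal/mol above the minimum at the reactant end of the path; C3-N2 measures 2.41 Å (bond order 0.03), C3-C4 measures 1.62 Å (0.84), N2-Br9 measures 2.14 Å (0.82).

B: Where does the transition state lie?

A: The transition state is reached at 36% of the stretch of the path in which the bonds change.

B: And how far have the bond changes come there?

A: Judged by how far the bond changes have come at the transition state, 42% on average (under 40% early, over 60% late), the transition state is central; the per cent of the stretch says where it lies on the way, which is another measure.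

B: How high is that point?

A: The calculation gives a barrier of 14.0 kcal/mol above the minimum at the reactant end of the path, in electronic energy at B3LYP-D3(BJ)/ma-def2-SVP (with p functions on hydrogen) in a conductor-like polarizable continuum model of water. Beside it stands a barrier of 18.7 kcal/mol above the minimum at the reactant end of the path, in electronic energy at ωB97M-V/def2-TZVP//B3LYP-D3(BJ)/ma-def2-SVP (with p functions on hydrogen) in a conductor-like polarizable continuum model of water.

B: Do the bonds change together or one after the other?

A: Along the path C3-C4 changes before C3-N2, and along the path N2-Br9 changes before C3-N2.

B: How does the new bond stand against the two breaking bonds at the transition state?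

A: C3-C4 is further along than C3-N2 at the transition state, and at the transition state, C3-N2 is less advanced than N2-Br9.

B: Where along the stretch is the new bond half changed?

A: C3-N2 is half changed at 59% of the stretch of the path in which the bonds change. The path has a single stage.

B: Now look at C3-N2 once more, at the far side of the stretch, with C3-C4 and N2-Br9 beside it.

A: Once 97% of the stretch of the path in which the bonds change lies behind, the electronic energy at B3LYP-D3(BJ)/ma-def2-SVP (with p functions on hydrogen) in a conductor-like polarizable continuum model of water has come to 28.0 kcal/mol below the minimum at the reactant end of the path; C3-N2 measures 1.53 Å (bond order 0.84), C3-C4 measures 2.19 Å (0.05), N2-Br9 measures 3.17 Å (0.01). From the point at 97% of that stretch the energy has 18.5 kcal/mol yet to fall to the minimum at the product end of the path. The calculation finds a reaction energy that comes to -46.5 kcal/mol between the minima at the two ends of the path, in electronic energy at B3LYP-D3(BJ)/ma-def2-SVP (with p functions on hydrogen) in a conductor-like polarizable continuum model of water.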